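Two partners meet in this step, and what sits on their reacting atoms can be read directly from the drawing: `C/[N+:3]([CH2-:8])=[CH:5]/C#N.COC[CH:2]=[CH2:4]>>COC[C@@H:2]1[C@H:5](C#N)[N:3](C)[CH2:8][CH2:4]1`. One partner is an azomethine ylide, a chain of three atoms running C8, N3, C5. The central N3 carries a methyl group and a formal positive charge. C8 is a methylene end with a formal negative charge. C5 is joined to N3 by the drawn double bond and bears one hydrogen and the cyano group. The other partner, `[CH2:4]=[CH:2]COC`, is a terminal alkene. C4 is its methylene end and has no substituent, while C2 carries one hydrogen and a methoxymethyl group, whose ether oxygen is separated from C2 by one methylene unit.

The product `COC[C@H:2]1[CH2:4][CH2:8][N:3](C)[C@H:5]1C#N` is a pyrrolidine, a five-membered ring with one nitrogen. Going round that ring from the nitrogen, the atoms run N3, C5, C2, C4, C8, and back to N3. Read against the labels, C5-C2 forms, joining the carbon with the cyano group to the carbon with the methoxymethyl group. C8-C4 forms as well, joining the two methylene ends, and C2-C4 drops to a single bond. The two substituted carbons thus end up as neighbours in the ring, and both are stereocentres as drawn. The formal charges of the ylide are gone: the ring nitrogen is a neutral amine nitrogen with three single bonds, one of them to its methyl group.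

The drawings fix the connectivity and say nothing of the energy. The saddle point between these structures has the exo shape. No structure was relaxed in a solvent: each number there rests on single points at the gas-phase geometries and is set against the gas phase; energies are electronic, at B3LYP-D3(BJ)/def2-SVP, the barrier counted from the complex of the two partners; 0.5 kcal/mol or less counts as about the same. For this step the calculation finds a barrier of 5.1 kcal/mol in the gas phase. C5 carries its cyano group at every point of the step. In acetonitrile the conductor-like model raises the barrier by 0.6 kcal/mol and SMD raises it by 0.7 kcal/mol. In toluene the conductor-like model raises the barrier by 0.3 kcal/mol and SMD raises it by 0.4 kcal/mol: both count as about the same as in the gas phase. In the conductor-like model the barrier comes out about the same in acetonitrile and in toluene: 0.3 kcal/mol apart. By charge is meant the IAO charge. The labelled atoms are C8, N3 and C5 of the ylide and C2 and C4 of the alkene, and at them C5-C2 and C8-C4 form while C2-C4 drops to a single bond. At the transition state the labelled atoms bear 0.14 e less charge, signs aside, than at the reactant end of the path. Of every 100 steps computed alike whose labelled atoms bear over 0.10 e less charge, signs aside, at the transition state, acetonitrile in the conductor-like model lowers the barrier in 31, leaves it about the same in 36 and raises it in 33: this step is one of the 33 with the higher barrier; in SMD acetonitrile raises this step's barrier.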